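Let us begin with what we have drawn on the board. The diene `[CH2:3]=[CH:6]/[CH:9]=[CH:4]/OC` carries a methoxy group on C4, one of its two ends, and its other end, C3, is a bare methylene. Its partner in the nitro member is `C/[CH:2]=[CH:5]/[N+](=O)[O-]`, with a methyl group on C2 and a nitro group on C5. The formyl member keeps the same diene and takes `C/[CH:2]=[CH:5]/C=O`, with the methyl group again on C2 and a formyl group on C5. We see two bonds form in each member, C3-C2 and C4-C5. Meanwhile C6-C9 rises to a double bond, and C3-C6, C9-C4 and C2-C5 each drop to a single bond. Each product is a six-membered ring. The one change, then, sits directly on C5, an atom that gains a bond.

What should this swap do? The forecaster reasoned that the nitro group would pull density out of the double bond more strongly than the formyl group. It reasoned that a formally positive nitrogen flanked by two oxygens would outdo a single carbonyl. The forecaster expected the lowest unoccupied orbital of the nitro partner to sit much further down. The methyl group on C2 should act equally in both members and cancel. The forecaster concluded that the comparison would come down to how electrophilic the dienophile would be. The forecaster expected the nitro member to have the lower barrier, and it guessed a definite margin for the gap.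

What follows is electronic energy at ωB97M-V/def2-TZVP on geometries from B3LYP-D3(BJ)/def2-SVP in the gas phase wherever nothing else is named, with each barrier counted from the separated molecules. The blind forecast that the nitro member would have the lower barrier holds: the barrier in electronic energy above the separated molecules at ωB97M-V/def2-TZVP//B3LYP-D3(BJ)/def2-SVP in the gas phase for the nitro member, 14.8 kcal/mol, is lower than that for the formyl member, 18.1 kcal/mol. Turning to the margin, the blind forecast of 3.5 kcal/mol for the gap by which the nitro member would lie below the other, both barriers taken in electronic energy above the separated molecules at ωB97M-V/def2-TZVP//B3LYP-D3(BJ)/def2-SVP in the gas phase, came out 0.2 kcal/mol too large, which counts as a hit. Taking the formyl member as our reference, the barrier in electronic energy above the separated molecules at ωB97M-V/def2-TZVP//B3LYP-D3(BJ)/def2-SVP in the gas phase of the nitro member lies 3.3 kcal/mol below that of the formyl member.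

Now we look at the two transition states. The group we changed stands on C5. The bond to ask about next is C4-C5. C4-C5 at the transition state of the nitro member, 2.71 Å, is shorter than that bond at the transition state of the formyl member, 2.75 Å.

Then we come to C3-C2, whose carbon C2 is bonded to C5. We need one convention here: by bond order is meant the Wiberg bond order in the IAO basis, at B3LYP-D3(BJ)/def2-SVP. The two members are about the same in the C3-C2 distance, the mean share of their change in bond order that the two forming bonds have made and the synchronicity, all at the transition state.

Next we set the two forming bonds against each other inside each member. C4-C5 at the transition state of the nitro member, 2.71 Å, is longer than C3-C2, 2.01 Å, and C3-C2 is further along than C4-C5 at the transition state of the nitro member. Over on the other side of the board, C3-C2 at the transition state of the formyl member, 2.01 Å, is shorter than C4-C5, 2.75 Å, and at the transition state of the formyl member, C4-C5 is less advanced than C3-C2.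

Where on the path do these saddle points stand? The transition state is early in both members.

Now we go to the other end of the step, where the ring has closed. The reaction energy in electronic energy between the separate, relaxed molecules of the two sides at ωB97M-V/def2-TZVP//B3LYP-D3(BJ)/def2-SVP in the gas phase for the formyl member, -36.1 kcal/mol, is higher than that for the nitro member, -44.1 kcal/mol.

One more pair of barriers belongs on the board, from the method behind our geometries: the barrier in electronic energy above the separated molecules at B3LYP-D3(BJ)/def2-SVP in the gas phase for the nitro member, 6.1 kcal/mol, is lower than that for the formyl member, 10.3 kcal/mol.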